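`C[C:3](Cl)=[C:6]=O.COC(C)=[C:8]=[O:4]`

C3-C8 forms and C6-O4 forms; C3-C6 drops to a single bond and C8-O4 drops to a single bond. That is the whole change as drawn: `C[C:3](Cl)=[C:6]=O.COC(C)=[C:8]=[O:4]>>CO/C(C)=[C:8]1\[C@:3](C)(Cl)[C:6](=O)[O:4]1`.

Now the molecules, so I can find these atoms again later. One ketene is `C[C:3](Cl)=[C:6]=O`. Its C3 is the substituted end of the ketene unit and carries a methyl group and a chlorine. C6 is the central carbon, double-bonded to an unlabelled oxygen, and that oxygen stays on C6 in the product. The other ketene is `COC(C)=[C:8]=[O:4]`. Here the substituted end is an unlabelled carbon with a methyl group and a methoxy group; C8 is the central carbon and O4 is its oxygen.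

So the two ketenes use different parts of their units. The chlorine-bearing ketene reacts through C3 and C6, and the methoxy-bearing ketene reacts through C8 and O4. The substituted end of the methoxy-bearing ketene takes on no new bond.

The product is `CO/C(C)=[C:8]1\[C@:3](C)(Cl)[C:6](=O)[O:4]1`. It contains a four-membered ring. Going round that ring: C8, C3, C6, O4, and back to C8.

Where everything ends up: the methyl group and the chlorine stay on C3, which now has four single bonds, to methyl, chlorine, C6 and C8, and is a stereocentre as drawn. C6 is a ring carbonyl carbon, double-bonded to its unlabelled oxygen and singly bonded to O4. O4 is the ring oxygen, between C6 and C8. C8 is in the ring and keeps its double bond to the unlabelled carbon outside the ring. The methyl and methoxy groups stay on that outer carbon, one atom away from the ring. No atom leaves: the product holds every atom of both ketenes.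

For this reaction's class there is a card, counted over 37 reactions that we computed ourselves; as drawn, each is a [2+2] cycloaddition of two ketenes to a 4-alkylidene beta-lactone (the diketene type), and each has a path that joins its two ends; all of them pair two disubstituted ketenes. The level is ωB97M-V/def2-TZVP//B3LYP-D3(BJ)/def2-SVP in the gas phase, the energies are electronic, and a barrier counts from the separated molecules. From 12.7 kcal/mol to 23.3 kcal/mol run the middle eight tenths of the card's barriers; the median of all is 16.9 kcal/mol. How far such an estimate carries, the members show: left out in turn and given the median of the others, they are missed by 3.6 kcal/mol on the mean; for 38% of them the estimate lies within two kcal/mol. Made without this reaction, the estimate is 17.0 kcal/mol. Computed for this reaction itself, the barrier is 13.7 kcal/mol. That lies inside the span of the card's middle eight tenths. At 3.3 kcal/mol too high, the estimate's miss is about as large as the card's mean error of 3.6 kcal/mol. At the saddle point, C3-C8 measures 1.76 Å to 2.11 Å in eight of ten of the card's reactions, 1.99 Å by the card's estimate and 1.92 Å in the calculation; C6-O4 measures 2.18 Å to 2.48 Å in eight of ten of the card's reactions, 2.35 Å by the card's estimate and 2.40 Å in the calculation. Judged by how far the bond changes have come, the transition state is early.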